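In the step `N[C:5](N)(C[C:3](O)=[O:7])[C:4](=O)[NH2:9]>>N[C:5]1(N)C[C:3]1(O)[OH:7].O=[C:4]=[NH:9]`, which bonds have to be made and broken, and between which atoms? The bonds that change in this step: a carbon-carbon bond forms, a hydrogen-oxygen bond forms, a carbon-carbon bond breaks, a hydrogen-nitrogen bond breaks, a carbon-nitrogen single bond becomes a double bond and a carbon-oxygen double bond becomes a single bond; the members of its class, steps that start from one molecule, drawn from a public data set and recomputed here, share this pattern. In the steps of one class the same bonds change and the same ones share an atom; the members have at most 10 non-hydrogen atoms.

C5-C3 and O7-H9 have to be made, and C5-C4 and N9-H9 have to be broken: C5 exchanges C4 for C3 as a partner, and H9 passes from N9 to O7. The starting material is one open chain of four carbons, running from C3 through a methylene carbon and C5 to C4. C3 is the carbon of a carboxylic acid group and bears a hydroxyl group and the doubly bound O7. C5 has four single bonds, to two amino groups, to the methylene carbon and to C4. C4 is the carbon of a primary amide group and bears a doubly bound oxygen and N9, and N9 carries H9 and one further hydrogen. C3-O7 drops to a single bond, and C4-N9 rises to a double bond. At the saddle point the reacting atoms C5, C3, O7, H9, N9 and C4 form a ring of six atoms. Two molecules result. The chain links C3 to C5 through the methylene carbon alone, so the new bond between them closes a three-membered ring, in which C3 now bears two hydroxyl groups, one of them made of O7 and H9. The other product is isocyanic acid, where C4 bears its oxygen and N9 by double bonds.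

Measured from the minimum at the reactant end of the path, the two barriers share one level, B3LYP-D3(BJ)/def2-SVP in the gas phase, which also gave geometries and harmonic frequencies; in this class one molecule passes through the saddle point. No vibration is ever at rest; what all of them keep at absolute zero is the zero-point energy, and its change enters the barrier. -3.9 kcal/mol: that is the correction of this step, whose barrier is 77.6 kcal/mol in electronic energy and 73.7 kcal/mol with zero-point energy. Among 53 steps of this class the correction runs from -4.6 kcal/mol to -1.9 kcal/mol in four cases of five, with -3.3 kcal/mol as its median; the step told here lies inside that range. An estimate for a further step of the class: its electronic barrier with 3.3 kcal/mol taken off, give or take 1.4 kcal/mol; at least four counted steps in five bear that out. What the median correction gives here, 74.3 kcal/mol, misses the computed 73.7 kcal/mol by 0.6 kcal/mol: inside the margin.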